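`O=c1o[cH:8][cH:2][cH:3][cH:1]1.C[C:9](C)=[CH:5]Cl>>C[C:9]1(C)[C@H:1]2C(=O)O[C@H:8]([CH:2]=[CH:3]2)[C@@H:5]1Cl`

`O=c1o[cH:8][cH:2][cH:3][cH:1]1.C[C:9](C)=[CH:5]C=O>>C[C:9]1(C)[C@H:1]2C(=O)O[C@H:8]([CH:2]=[CH:3]2)[C@@H:5]1C=O`

As drawn, from left to right, either reaction is a Diels-Alder reaction of a 2-pyrone with an alkene.

What stays the same in both: the diene is the pyrone `O=c1[cH:1][cH:3][cH:2][cH:8]o1`, a six-membered ring of five carbons and one oxygen, with the carbonyl carbon right next to the ring oxygen. Going round from that oxygen: C8, C2, C3, C1, then back to the carbonyl carbon. C1 and C8 are the ends of the diene. The alkene has two methyl groups on C9, and C9 is double-bonded to C5, which also holds one hydrogen. The bond changes are the same in the chloro member and the formyl member: C1-C9 forms, C8-C5 forms, and no bond breaks. C9-C5, C1-C3 and C2-C8 each drop to a single bond, and C3-C2 rises to a double bond. The one group that differs sits on C5: a chlorine atom in the chloro member, a formyl group in the formyl member. That puts it directly on an atom of the new C8-C5 bond. Each product is a bicyclic lactone. Bridgeheads C1 and C8 are linked three ways: through the C3-C2 alkene, through the carbonyl carbon and ring oxygen, and through C9-C5, which keeps the two methyl groups on C9 and the chlorine or formyl group on C5.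

No structure is optimised anew for either level: the geometries are those of B3LYP-D3(BJ)/def2-SVP; the numbers compared are electronic energies in the gas phase; two barriers that lie 1.0 kcal/mol or less apart count as too close to call; a barrier means, for both members, the height above the separated molecules.

The barriers at M06-2X/def2-TZVP are 23.0 kcal/mol for the chloro member and 19.5 kcal/mol for the formyl member; the gap is 3.5 kcal/mol, and the lower barrier is the formyl member's.

At ωB97M-V/def2-TZVP the calculation gives 23.0 kcal/mol for the chloro member and 20.0 kcal/mol for the formyl member: the formyl member has the lower barrier, by 3.0 kcal/mol.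

With the change of level the chloro member's barrier moves by 0.0 kcal/mol and the formyl member's by +0.5 kcal/mol; with its sign, as the formyl member's barrier less the chloro member's, the gap reads -3.5 kcal/mol and then -3.0 kcal/mol: a move of 0.5 kcal/mol.

With 168 pairs of 123 reactions of this class counted, barriers move by 0.3 kcal/mol in the median, gaps by 0.2 kcal/mol, each taken without its sign; in eight of ten pairs the gap moves by 0.3 kcal/mol at most; of the 117 pairs with a called gap at M06-2X/def2-TZVP the order is the same at ωB97M-V/def2-TZVP for 114, the other way round for none and too close to call for 3; this pair is one of those counted.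

Turning to a further pair of the class, the estimate of the gap at ωB97M-V/def2-TZVP is the gap at M06-2X/def2-TZVP, to within 0.3 kcal/mol in eight cases of ten; the barriers themselves move somewhat further: 0.3 kcal/mol in the median against 0.2 kcal/mol, less than twice as far; what is counted is what the change of level does to a pair's gap, not the error of either level.

This pair's own move of the gap, 0.5 kcal/mol, lies beyond the 0.3 kcal/mol that covers eight cases of ten; the order of the two holds, with the formyl member the lower at M06-2X/def2-TZVP as at ωB97M-V/def2-TZVP.

How often such an estimate holds was counted on some computed cases of the class; for further cases it may hold less often.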